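The path starts at the reactant end, where every bond of the two molecules stands as drawn on the left: `COC(=O)[C:3](C)=[N+:1]=[N-:5].CCN(C)[C:9]#[N:4]>>CCN(C)[C:9]1=[N:4][N:5]=[N:1][C@:3]1(C)C(=O)OC`. The step drawn here, read from left to right, is a 1,3-dipolar cycloaddition of a diazo compound to a cyano group. In the diazo compound `COC(=O)[C:3](C)=[N+:1]=[N-:5]`, C3 carries a methyl group and a methyl ester group and is drawn with a double bond to N1. N1 bears the formal positive charge, and the terminal nitrogen N5 bears the formal negative charge. In `CCN(C)[C:9]#[N:4]`, the cyano group has C9 joined to N4 by a triple bond, and C9 also carries a nitrogen with an ethyl and a methyl group.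

Reading across the drawing, two bonds form: C3-C9 and N5-N4. They close a five-membered ring of C3, N1, N5, N4 and C9 in `CCN(C)[C:9]1=[N:4][N:5]=[N:1][C@:3]1(C)C(=O)OC`. C3-N1 drops to a single bond, and C9-N4 is drawn as a triple bond on the left and a double bond on the right. The drawn product carries no formal charges, and its C3 bears the methyl group, the ester group, N1 and C9.

Two conventions apply to what comes next. Unless something else is named, barriers are counted from the complex of the two partners and given in electronic energy, in the gas phase, at B3LYP-D3(BJ)/def2-SVP. The charges are IAO charges and the bond orders are of Wiberg's kind, in the IAO basis. Along the path the bonds change in one stage.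

The atoms to watch along the path are C3 and C9 on one side of the new ring, and N5 and N4 on the other. 26% into the stretch of the path in which the bonds change, the electronic energy at B3LYP-D3(BJ)/def2-SVP in the gas phase stands at 27.9 kcal/mol above the complex of the two partners; C3-C9 is 2.32 Å long (bond order 0.20), N5-N4 is 2.24 Å long (0.17).

Where, on the stretch that joins C3 to C9 and N5 to N4, does the transition state lie? The transition state comes at 41% of the stretch of the path in which the bonds change. How high is the transition state in which C3, N1, N5, N4 and C9 form a ring of five atoms? These atoms, C3, N1, N5, N4 and C9, pass over a barrier that comes to 30.4 kcal/mol in electronic energy above the complex of the two partners at B3LYP-D3(BJ)/def2-SVP in the gas phase. The same geometry of C3, N1, N5, N4 and C9 carries a barrier that comes to 32.3 kcal/mol in electronic energy above the complex of the two partners at ωB97M-V/def2-TZVP//B3LYP-D3(BJ)/def2-SVP in the gas phase. The transition state is s-trans: the oxygen of the carbonyl group on C3 lies on the side of its bond to C3 away from C3-N1. How far have the changes at C3-C9 and N5-N4 come there? Judged by how far the bond changes have come at the transition state, 35% on average (under 40% early, over 60% late), the transition state is early; the per cent of the stretch says where it lies on the way, which is another measure.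

The next place to read C3-C9 and N5-N4 lies on the descent. 48% into the stretch of the path in which the bonds change, the electronic energy at B3LYP-D3(BJ)/def2-SVP in the gas phase stands at 29.8 kcal/mol above the complex of the two partners; C3-C9 is 2.05 Å long (bond order 0.48), N5-N4 is 2.04 Å long (0.44). From the point at 48% of that stretch the energy has 37.6 kcal/mol yet to fall to the minimum at the product end of the path. The step as drawn has a reaction energy of -7.8 kcal/mol in electronic energy between the minima at the two ends of the path at B3LYP-D3(BJ)/def2-SVP in the gas phase.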